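`COc1ccccc1[C:9]1=[C:8](Cl)[C@@H:7]2CC[C@H:3]1[C:4]2=[O:2]`

A chlorine atom sits on C8 and a methoxyphenyl group on C9, the two alkene carbons of the reactant, and one hydrogen sits on each of C7 and C3, the neighbours of the carbonyl carbon C4: `COc1ccccc1[C:9]1=[C:8](Cl)[C@@H:7]2CC[C@H:3]1[C:4]2=[O:2]>>COc1ccccc1[C:9]1=[CH:3]CC[CH:7]=[C:8]1Cl.[C-:4]#[O+:2]`.

The step drawn here, read from left to right, is a cheletropic loss of carbon monoxide from a cyclic ketone to a diene.

What is the reactant? It is a bicyclic ketone with C3 and C7 as its bridgeheads. Three bridges join these two carbons: the carbonyl carbon C4 with its oxygen O2, the alkene pair C9 and C8, and a chain of two methylene groups. Six carbons form one ring: C3, C9, C8, C7 and the two methylene carbons. C4 spans that ring from C7 to C3.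

Where does the methoxy group stand? It sits on the aryl ring, on the position next to the carbon joined to C9. No bond of the aryl ring or of the methoxy group is among those that change.

Which bonds break? C7-C4 and C3-C4 break, and these are the two single bonds that tie the carbonyl carbon into its bridge. C4 departs with O2 as carbon monoxide, drawn with a formal negative charge on C4 and a formal positive charge on O2, and C4-O2 rises to a triple bond.

What becomes of the six-membered ring? C8-C9 drops to a single bond, and C7-C8 and C9-C3 each rise to a double bond. The ring is now a diene: C7 and C3 are alkene carbons with one hydrogen each, C8 bears the chlorine, and C9 bears the aryl group.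

On geometries from B3LYP-D3(BJ)/def2-SVP throughout: electronic energies in the gas phase, with barriers from the reactant at its lowest located minimum. This step's barrier reads 37.0 kcal/mol at B3LYP-D3(BJ)/def2-SVP and 34.0 kcal/mol at B3LYP-D3(BJ)/def2-TZVP, a move by -3.0 kcal/mol. Over 378 steps of the class, computed alike, that change has a median of -3.5 kcal/mol; its middle eight tenths run from -4.0 kcal/mol to -2.7 kcal/mol: this step lies inside that span. Add the class's median to a barrier at B3LYP-D3(BJ)/def2-SVP: in eight of ten or more of these steps the sum lay within 0.8 kcal/mol of the barrier at B3LYP-D3(BJ)/def2-TZVP; on a next step of the class allow for as much. Tried on this step: 33.5 kcal/mol expected, 34.0 kcal/mol found at B3LYP-D3(BJ)/def2-TZVP: off by 0.5 kcal/mol, inside the allowance.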